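`CC(C)O/[CH:4]=[CH:8]\[CH2:2][O:1][C:6]#[N:5]>>CC(C)O[C@@H:4]([CH:8]=[CH2:2])[N:5]=[C:6]=[O:1]`

`COC(=O)c1ccc(/[CH:4]=[CH:8]\[CH2:2][O:1][C:6]#[N:5])cc1>>COC(=O)c1ccc([C@@H:4]([CH:8]=[CH2:2])[N:5]=[C:6]=[O:1])cc1`

The two reactions shown share their class: either one, taken from left to right as drawn, is a [3,3]-sigmatropic rearrangement of an allylic cyanate or thiocyanate to an isocyanate or isothiocyanate.

The isopropoxy member and the 4-(methoxycarbonyl)phenyl member share one labelled chain of atoms, C4, C8, C2, O1, C6 and N5, and the same bonds change in both. On the left-hand side of each reaction stands an allylic cyanate: C4 is double-bonded to C8, C8 is joined to the methylene carbon C2, C2 is joined to O1, and O1 carries the cyano group, in which C6 is triple-bonded to N5. On the right-hand side stands the isomeric allylic isocyanate, with a terminal vinyl group on C4. Between the two sides, N5-C4 forms and O1-C2 breaks. C2-C8 rises to a double bond and C8-C4 drops to a single bond. C6-O1 rises to a double bond, and the triple bond N5-C6 appears as a double bond on the right-hand side.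

The one group that differs is the substituent on C4, an atom whose bonds change. On the left-hand side it sits on an alkene carbon; on the right-hand side, on a saturated stereocentre that also bears N5 and C8. In the isopropoxy member, the ether oxygen of the group is bound directly to C4. In the 4-(methoxycarbonyl)phenyl member, a benzene ring is bound to C4 through one ring carbon, and the ester group stands on the ring carbon opposite it, at a remove from the atoms whose bonds change.

Right-hand side less left-hand side, taken between the reactant and the product, each at its lowest located minimum: that is either member's reaction energy; two reaction energies within 1.0 kcal/mol of each other are too close to call; otherwise the more negative one is named as the lower; the same structures, optimised at B3LYP-D3(BJ)/def2-SVP, are used for both kinds of energy, and the harmonic frequencies come from that level; neither the level nor the medium changes: each number is a reaction energy at B3LYP-D3(BJ)/def2-SVP in the gas phase; in the free energies the temperature is 298.15 K and each molecule is an ideal gas at 1 atm.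

The isopropoxy member's reaction energy in electronic energy amounts to -25.0 kcal/mol, the 4-(methoxycarbonyl)phenyl member's to -27.6 kcal/mol: a difference of 2.6 kcal/mol, and the 4-(methoxycarbonyl)phenyl member lies lower.

The reaction energies in free energy are -25.6 kcal/mol (the isopropoxy member) and -28.8 kcal/mol (the 4-(methoxycarbonyl)phenyl member); the 4-(methoxycarbonyl)phenyl member's reaction energy is the lower of the two, by 3.2 kcal/mol.

The difference, the 4-(methoxycarbonyl)phenyl member's reaction energy less the isopropoxy member's, is what a formal exchange would cost or give: the 4-(methoxycarbonyl)phenyl member's reaction forwards together with the isopropoxy member's backwards.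

From electronic energy to free energy, -0.6 kcal/mol is the shift of the isopropoxy member's reaction energy and -1.2 kcal/mol that of the 4-(methoxycarbonyl)phenyl member's; with its sign, the difference is -2.6 kcal/mol before and -3.2 kcal/mol after the change, 0.6 kcal/mol apart.

Within the class (205 counted pairs from 147 reactions), the median sizes are 0.6 kcal/mol for the shift of a reaction energy and 0.7 kcal/mol for the change of a difference; in eight pairs out of ten the change stays at 1.3 kcal/mol or less; for the 151 pairs that can be ranked in electronic energy, the ranking in free energy is the same in 121, reversed in none and too close to call in 30; this pair was itself counted.

Given a further pair from this class, the difference in electronic energy is kept as the estimate in free energy, with 1.3 kcal/mol either way covering eight cases out of ten; in 121 of the 151 ranked pairs the lower member stays the same; for a single reaction energy the median shift, 0.6 kcal/mol, is not above the 0.7 kcal/mol by which a difference changes; the accuracy of the harmonic treatment is not what these counts test.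

The rule, applied to this pair, misses by 0.6 kcal/mol, within the 1.3 kcal/mol allowed; the 4-(methoxycarbonyl)phenyl member stays the lower member, in electronic energy and in free energy.

How often such an estimate holds was counted on some computed cases of the class; for further cases it may hold less often.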